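`[Pd+:5]([c:3]1c(ssc1=S)C)(<-[OH:1][B-:4]1(OCCO1)[c:2]1ccc(cc1)F)<-[P:6](C1CCCCC1)(C1CCCCC1)c1ccccc1-c1c(OC)cccc1OC`

Next to palladium Pd5 we find three partners: the phosphorus P6 of a phosphine, carbon C3 of a five-membered dithiolethione ring with its methyl group, and the oxygen O1 of a hydroxyl group, which also holds boron B4. We write the step on the board: `[Pd+:5]([c:3]1c(ssc1=S)C)(<-[OH:1][B-:4]1(OCCO1)[c:2]1ccc(cc1)F)<-[P:6](C1CCCCC1)(C1CCCCC1)c1ccccc1-c1c(OC)cccc1OC>>[Pd:5]([c:2]1ccc(cc1)F)(<-[P:6](C1CCCCC1)(c1ccccc1-c1c(OC)cccc1OC)C1CCCCC1)([c:3]1c(C)ssc1=S)<-[OH:1][B:4]1OCCO1`. Boron B4 carries O1, the two oxygens of a five-membered ethylene glycol ring and, through C2, a para-fluorophenyl group, and the drawing puts a positive charge on palladium and a negative charge on boron. The step is a transmetalation from boron to palladium. The phosphine is dimethoxybiphenylyl dicyclohexylphosphine, bound through P6. OrbMol v2, a neural network potential, gave the geometries and energies. C2 already touches Pd5 at the start, though the drawing shows no bond between the two. Pd5-C2 forms and C2-B4 breaks.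

The forecaster, with only the drawing in hand, saw a cationic metal and an electron-rich boronate already held together by the oxygen bridge, and judged that much of the organisation for transfer was in place. It took the step to need little beyond sliding the aryl carbon from boron onto palladium inside a four-membered ring of palladium, oxygen, boron and carbon. Strain in that ring and the loss of a tight carbon to boron bond gave it a real but modest barrier, with the fluorine only a mild perturbation and the phosphine crowding the site without blocking it. It placed the saddle fairly early to central, with the forming bond only a little beyond its finished length and the breaking bond clearly stretched. It then reasoned that the product, a neutral diaryl palladium with its charges cancelled and a planar boron whose empty orbital was stabilised by the ring oxygens, lay strongly downhill. Only the aryl group opposite the phosphine and a weakened hold of oxygen on the metal limited that gain.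

Now we turn to the calculation. The potential was fitted to reproduce ωB97M-V/def2-TZVPD. At the transition state the four atoms on Pd5 pair off, C2 across from P6 and O1 across from C3. How far along is the carbon at the saddle? At the transition state Pd5-C2 comes to 2.16 Å; it is 2.37 Å in the first minimum and 2.03 Å in the second minimum. C2-B4 goes from 1.65 Å in the first minimum to 1.98 Å at the transition state. The forecast of 2.22 Å for the forming bond at the saddle point was 0.06 Å too long. The guess for the breaking bond at the saddle point, 1.85 Å, lay 0.13 Å too short. We follow the rest of the ring on the board. B4-O1 goes from 1.54 Å in the first minimum to 1.45 Å at the transition state and to 1.37 Å in the second minimum. The angle C2-Pd5-O1 is 69° in the first minimum, 80° at the transition state and 91° in the second minimum. In the first minimum Pd5-O1 is 2.08 Å, at the transition state 2.11 Å, and Pd5-P6 moves from 2.26 Å through 2.32 Å at the transition state to 2.40 Å.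

All is gas phase and electronic energy, with the starting minimum as the zero, where nothing else is named. What does the transfer cost? We read off a climb of 9.9 kcal/mol in electronic energy to the saddle point. Only one starting conformer was followed. The forecast of 10.0 kcal/mol for the barrier in electronic energy was 0.1 kcal/mol too high. Beside it we set 9.3 kcal/mol as the free energy of activation at 298 K (low modes after Grimme).

At the end of the step, palladium carries no charge and holds both carbon-bound rings, P6 and O1, while B4 keeps O1 and its two ring oxygens and carries no charge. Counted from the start, the final form is 6.8 kcal/mol lower in electronic energy. On end minus start in electronic energy the forecaster said -17.0 kcal/mol, which is 10.2 kcal/mol too low. In free energy at 298 K, end minus start is -7.8 kcal/mol. We add a return barrier of 16.7 kcal/mol in electronic energy to the board. No further arrangement of the groups round palladium was computed.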